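`CC(=O)/[CH:4]=[CH:8]/[CH:9]=[CH2:1].COC(=O)OC[CH:2]=[O:6]`

We draw the ring of six reacting atoms at the saddle point, C4, C8, C9, C1, O6 and C2, and beside it the whole step: `CC(=O)/[CH:4]=[CH:8]/[CH:9]=[CH2:1].COC(=O)OC[CH:2]=[O:6]>>COC(=O)OC[C@H:2]1[C@H:4](C(C)=O)[CH:8]=[CH:9][CH2:1][O:6]1`.

As drawn, from left to right, this step is a hetero-Diels-Alder reaction of a diene with a heterodienophile.

Let us read the bonds off the board. Two bonds form, C4-C2 and C1-O6. C2-O6 drops to a single bond, C4-C8 and C9-C1 each drop to a single bond, and C8-C9 rises to a double bond. The saddle point is exo and s-cis: the non-reacting carbonyl group on C4 has its oxygen on the same side of its bond to C4 as the double bond C4-C8.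

The geometries come from B3LYP-D3(BJ)/def2-SVP. The saddle point and the minima on both sides are optimised there, and every other level is a single point on those geometries. So we have two questions for the board. How high does this saddle point stand above the separated molecules? And how far does that number differ from one level to the next?

What follows is electronic energy at B3LYP-D3(BJ)/def2-SVP in the gas phase, with each barrier counted from the separated molecules, wherever nothing else is named. On the geometry's own level, the calculation has a barrier of 17.2 kcal/mol above the separated molecules, in electronic energy at B3LYP-D3(BJ)/def2-SVP in the gas phase. We take the dispersion term away and write down a barrier of 28.8 kcal/mol above the separated molecules, in electronic energy at B3LYP/def2-SVP//B3LYP-D3(BJ)/def2-SVP in the gas phase. With the dispersion term back in place, we change the basis set and arrive at a barrier of 16.9 kcal/mol above the separated molecules, in electronic energy at B3LYP-D3(BJ)/6-31G(d)//B3LYP-D3(BJ)/def2-SVP in the gas phase. One further basis set brings us to a barrier of 22.7 kcal/mol above the separated molecules, in electronic energy at B3LYP-D3(BJ)/def2-TZVP//B3LYP-D3(BJ)/def2-SVP in the gas phase. Now we change the functional, and the entry is a barrier of 16.1 kcal/mol above the separated molecules, in electronic energy at PBE0-D3(BJ)/def2-SVP//B3LYP-D3(BJ)/def2-SVP in the gas phase. The last entry on our column is a barrier of 26.6 kcal/mol above the separated molecules, in electronic energy at ωB97X-D/def2-TZVP//B3LYP-D3(BJ)/def2-SVP in the gas phase.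

What about the two ends of the path, with `COC(=O)OC[C@@H]1OCC=C[C@H]1C(C)=O` on the right? We start from the geometry's own level, with a reaction energy that comes to -26.3 kcal/mol between the separate, relaxed molecules of the two sides, in electronic energy at B3LYP-D3(BJ)/def2-SVP in the gas phase. We keep the same order for the single points and begin with a reaction energy that comes to -16.2 kcal/mol between the separate, relaxed molecules of the two sides, in electronic energy at B3LYP/def2-SVP//B3LYP-D3(BJ)/def2-SVP in the gas phase. Then come a reaction energy that comes to -25.5 kcal/mol between the separate, relaxed molecules of the two sides, in electronic energy at B3LYP-D3(BJ)/6-31G(d)//B3LYP-D3(BJ)/def2-SVP in the gas phase and, beneath it, a reaction energy that comes to -18.2 kcal/mol between the separate, relaxed molecules of the two sides, in electronic energy at B3LYP-D3(BJ)/def2-TZVP//B3LYP-D3(BJ)/def2-SVP in the gas phase. The column closes with a reaction energy that comes to -34.3 kcal/mol between the separate, relaxed molecules of the two sides, in electronic energy at PBE0-D3(BJ)/def2-SVP//B3LYP-D3(BJ)/def2-SVP in the gas phase and then a reaction energy that comes to -24.7 kcal/mol between the separate, relaxed molecules of the two sides, in electronic energy at ωB97X-D/def2-TZVP//B3LYP-D3(BJ)/def2-SVP in the gas phase.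

Back to the barriers, and we now set each one beside the geometry's own level, in the same order. We begin with the dispersion term, which has an entry of its own: at B3LYP-D3(BJ)/def2-SVP, in electronic energy, the D3(BJ) dispersion term lowers the barrier, counted from the separated molecules, by 11.6 kcal/mol. Next we turn to the basis sets. With B3LYP-D3(BJ)/def2-SVP as the reference, B3LYP-D3(BJ)/6-31G(d)//B3LYP-D3(BJ)/def2-SVP moves the barrier, counted from the separated molecules, by no more than 0.3 kcal/mol, in electronic energy in the gas phase: the two values count as about the same. We write the other basis set underneath. With B3LYP-D3(BJ)/def2-SVP as the reference, B3LYP-D3(BJ)/def2-TZVP//B3LYP-D3(BJ)/def2-SVP gives a barrier, counted from the separated molecules, that is 5.5 kcal/mol higher, in electronic energy in the gas phase. Two entries remain on the board. With B3LYP-D3(BJ)/def2-SVP as the reference, PBE0-D3(BJ)/def2-SVP//B3LYP-D3(BJ)/def2-SVP gives a barrier, counted from the separated molecules, that is 1.1 kcal/mol lower, in electronic energy in the gas phase. With B3LYP-D3(BJ)/def2-SVP as the reference, ωB97X-D/def2-TZVP//B3LYP-D3(BJ)/def2-SVP gives a barrier, counted from the separated molecules, that is 9.4 kcal/mol higher, in electronic energy in the gas phase.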